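Bonds to make and break in `CCCCC[C@]1(C)C[C@H]([OH:7])c2cc(O)ccc2O1.Cn1cc[n+:6]([C:9](C)=O)c1.CC(C)[C:2](=O)[O-:8]>>CCCCC[C@]1(C)C[C@H]([O:7][C:9](C)=O)c2cc(O)ccc2O1.CC(C)[C:2](=O)[OH:8].Cn1cc[n:6]c1`: O7-C9 and H7-O8 form, C9-N6 and O7-H7 break.

What happens here is an acyl transfer from an acyl imidazolium ion to an alcohol, with a carboxylate taking the proton.

Groups on the reacting atoms, read off the drawing. O7 is the hydroxyl oxygen of the substrate, on the ring carbon attached to the benzene ring, and H7 is its hydrogen. The substrate has a second hydroxyl group, on the benzene ring, and this one appears unchanged in the product. C9 is the carbonyl carbon of the acetyl group: it carries a methyl group and the carbonyl oxygen, and it is bonded to N6 of the imidazolium ring, the nitrogen drawn with the plus charge. O8 is the isobutyrate oxygen drawn with the minus charge, bonded to C2.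

Open questions. How close is O7 to C9 at the saddle? How much of the bond between C9 and N6 is left there? Where does H7 stand between O7 and O8?

For comparison, the breaking bonds measure a C9-N6 distance of 1.45 Å in the path's first minimum and an O7-H7 distance of 0.98 Å at the reactant end. The forming bonds come to an O7-C9 distance of 1.36 Å at the product end of the path and an H7-O8 distance of 0.98 Å at the path's end.

The saddle point shows lengths of 1.95 Å for O7-C9 and 1.17 Å for H7-O8 and 1.52 Å for C9-N6 and 1.25 Å for O7-H7 at the saddle.

Distances alone give no measure of bonding, so bond orders come next. For these numbers, GFN2-xTB gave the Wiberg bond orders. Around C9 the calculation shows O7-C9 with a bond order of 0.33 at the transition state and C9-N6 with a bond order of 0.82. Around H7 the optimised structure has O7-H7 with a bond order of 0.34 and H7-O8 with a bond order of 0.47. On the isobutyrate side, the same structure has C2-O8 with a bond order of 1.33.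

Now, how high is this saddle point, and where does the step finish?

A neural network potential named OrbMol v2 supplied the coordinates and energies. The potential mimics ωB97M-V/def2-TZVPD. Every electronic energy includes a correction from a small network taught on like steps at the potential's target DFT level.

For the energies, barriers count from the reactant-side minimum, as gas-phase electronic energy; in that minimum the molecules lie together as one complex.

The step has a 9.0 kcal/mol barrier. The start is one located arrangement of the partners, in one conformer, which need not be the lowest.

It closes with a reaction energy of -18.8 kcal/mol between the two end minima, the products lying together as one complex. Zero-point energy is not part of the electronic energies, and a hydrogen moves in this step. The path ends with the imidazole off the carbon, and a shallow adduct in between cannot be ruled out at the reference level.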